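`CC(C)(C)C1CC[C:5](=[O+:8][O-:3])[CH2:6]C1`

Which number do I quote as "the barrier" for this step?

Start with the molecule, before any number. Its skeleton is a six-membered carbon ring with a tert-butyl group on one ring carbon. Another ring carbon, C5, carries the reacting unit: a double bond to O8, which bears the formal positive charge, and beyond O8 the end oxygen O3, which bears the formal negative charge. Next to C5 sits C6, a ring methylene group, and one of its two hydrogens is H6.

Here is the step as drawn: `CC(C)(C)C1CC[C:5](=[O+:8][O-:3])[CH2:6]C1>>CC(C)(C)[C@@H]1CC[C:5]([O:8][OH:3])=[CH:6]C1`. The step drawn here, read from left to right, is a 1,4-shift of a hydrogen from the syn alkyl group of a carbonyl oxide to its end oxygen. Comparing the two sides, H6-O3 forms and H6-C6 breaks. C6-C5 rises to a double bond, and C5-O8 drops to a single bond.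

Your question now splits into three. From which point is the climb counted? Which level of theory gives the energy? What happens once a surrounding medium enters?

Take the convention first: unless something else is named, barriers are counted from the reactant at its lowest located minimum and given in electronic energy, in the gas phase, at ωB97M-V/def2-TZVP//B3LYP-D3(BJ)/def2-SVP. The step then has a barrier of 14.6 kcal/mol above the reactant at its lowest located minimum, in electronic energy at ωB97M-V/def2-TZVP//B3LYP-D3(BJ)/def2-SVP in the gas phase. The minimum at the reactant end of the path is a starting point of its own, and the step shows a barrier of 14.6 kcal/mol above the minimum at the reactant end of the path, in electronic energy at ωB97M-V/def2-TZVP//B3LYP-D3(BJ)/def2-SVP in the gas phase.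

Now hold the structures fixed and change the level of theory. With the saddle point and the minima on both sides kept as optimised at B3LYP-D3(BJ)/def2-SVP, the barrier in electronic energy above the reactant at its lowest located minimum in the gas phase comes to 15.0 kcal/mol at B3LYP-D3(BJ)/def2-SVP, 15.5 kcal/mol at M06-2X/def2-TZVP, 13.1 kcal/mol at PBE0-D3(BJ)/def2-SVP and 14.6 kcal/mol at ωB97M-V/def2-TZVP. Set against the level of the geometries themselves, going from B3LYP-D3(BJ)/def2-SVP to M06-2X/def2-TZVP//B3LYP-D3(BJ)/def2-SVP, in electronic energy in the gas phase, moves the barrier, counted from the reactant at its lowest located minimum, by 0.5 kcal/mol: the two values count as about the same. In the same comparison, going from B3LYP-D3(BJ)/def2-SVP to PBE0-D3(BJ)/def2-SVP//B3LYP-D3(BJ)/def2-SVP, in electronic energy in the gas phase, lowers the barrier, counted from the reactant at its lowest located minimum, by 1.9 kcal/mol.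

The surroundings come last, and two continuum models are available for each of two solvents. For the first solvent, going from the gas phase to a conductor-like polarizable continuum model of acetonitrile at B3LYP-D3(BJ)/def2-SVP, in electronic energy, raises the barrier, counted from the reactant at its lowest located minimum, by 3.1 kcal/mol, and going from the gas phase to the SMD (solvation model based on density) continuum model of acetonitrile at B3LYP-D3(BJ)/def2-SVP, in electronic energy, raises the barrier, counted from the reactant at its lowest located minimum, by 2.6 kcal/mol. For the second solvent, going from the gas phase to a conductor-like polarizable continuum model of toluene at B3LYP-D3(BJ)/def2-SVP, in electronic energy, raises the barrier, counted from the reactant at its lowest located minimum, by 1.6 kcal/mol, and going from the gas phase to the SMD (solvation model based on density) continuum model of toluene at B3LYP-D3(BJ)/def2-SVP, in electronic energy, raises the barrier, counted from the reactant at its lowest located minimum, by 1.1 kcal/mol.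

And where does the step lead? The path shows a reaction energy of -18.5 kcal/mol between the minima at the two ends of the path, in electronic energy at B3LYP-D3(BJ)/def2-SVP in the gas phase. It also shows a reaction energy of -20.9 kcal/mol between the minima at the two ends of the path, in electronic energy at ωB97M-V/def2-TZVP//B3LYP-D3(BJ)/def2-SVP in the gas phase.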